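Take the two carbons that hold on to the nitrogens, and see what they carry: `C[C:7]1(C)[N:4]=[N:5][C:6]2(CCCC2)[S:2]1>>C[C:7](C)=[S+:2][C-:6]1CCCC1.[N:4]#[N:5]`. C7 bears two methyl groups. C6 is the spiro carbon of a cyclopentane ring. Both carbons are bonded to S2, and each is bonded to one nitrogen, N4 on C7 and N5 on C6. N4 and N5 are joined by a double bond. The reactant on the left is a five-membered ring.

Now you can read off the changes. C7-N4 and N5-C6 break, and N4 and N5 leave as dinitrogen, drawn with a triple bond. S2 stays bonded to both carbons, and C7-S2 rises to a double bond. On the right, S2 carries a positive charge and C6 a negative one.

The step drawn here, read from left to right, is a loss of dinitrogen from a 2,5-dihydro-1,3,4-thiadiazole to a reactive thiocarbonyl ylide, which goes on to a thiirane in the Barton-Kellogg olefination.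

What would you expect from the structures alone? The forecaster reasoned that forming very stable dinitrogen should drive the step. It reasoned that the reactive ylide should keep the step from running strongly downhill. Substitution on C7 and C6 should stabilise the developing ylide and should lower the barrier somewhat. The forecaster argued that the two cleavages might run out of step since the ring is unsymmetrical. It reasoned that C7 could support the developing cationic character better than C6, so C7-N4 should lengthen ahead of N5-C6. The transition state should lie roughly midway between ring and fragments. The path should pass through this one saddle in a single stage, and no hidden intermediate should appear.

Now to the calculation. Barriers are counted from the minimum at the reactant end of the path; unless something else is named they are given in electronic energy, in the gas phase, at B3LYP-D3(BJ)/def2-SVP. Bond orders are Wiberg bond orders in the IAO basis.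

Where does the transition state lie? The transition state lies at 44% of the stretch of the path in which the bonds change. Look there at C7-N4 and N5-C6: 44% into the stretch of the path in which the bonds change, the electronic energy at B3LYP-D3(BJ)/def2-SVP in the gas phase stands at 28.6 kcal/mol above the minimum at the reactant end of the path; C7-N4 is 2.06 Å long (bond order 0.41), N5-C6 is 2.06 Å long (0.42).

How high is this pass? The calculation gives a barrier in electronic energy above the minimum at the reactant end of the path at ωB97M-V/def2-TZVP//B3LYP-D3(BJ)/def2-SVP in the gas phase that comes to 33.2 kcal/mol. Beside it stands a barrier in electronic energy above the minimum at the reactant end of the path at B3LYP-D3(BJ)/def2-SVP in the gas phase that comes to 28.6 kcal/mol. The blind forecast of 27.0 kcal/mol for the barrier in electronic energy above the minimum at the reactant end of the path at B3LYP-D3(BJ)/def2-SVP in the gas phase lies 1.6 kcal/mol under the calculated value and counts as a hit.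

Do C7-N4 and N5-C6 change one after the other, or as a pair? The blind forecast that C7-N4 would change before N5-C6 along the path does not hold: along the path C7-N4 and N5-C6 change together. Follow each bond along the stretch: C7-N4 reaches half of its change at 38% of the stretch of the path in which the bonds change, and N5-C6 reaches half of its change at 38% of that stretch.

Next, the place of the saddle. The blind forecast that the transition state would be central holds: judged by how far the bond changes have come at the transition state, 58% on average (under 40% early, over 60% late), the transition state is central; the per cent of the stretch says where it lies on the way, which is another measure.

The blind forecast that the path would run in one stage holds: the path has a single stage.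

Now take C7-N4 and N5-C6 once more: 77% into the stretch of the path in which the bonds change, the electronic energy at B3LYP-D3(BJ)/def2-SVP in the gas phase stands at 22.9 kcal/mol above the minimum at the reactant end of the path; C7-N4 is 2.44 Å long (bond order 0.13), N5-C6 is 2.44 Å long (0.14).

At 77% of that stretch the path is not yet at its end: the energy there lies 8.1 kcal/mol above the minimum at the product end of the path. The step has a reaction energy of 14.8 kcal/mol in electronic energy between the minima at the two ends of the path at B3LYP-D3(BJ)/def2-SVP in the gas phase.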